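The case under discussion starts from one open-chain molecule, and what could be said of it in advance has clear limits. The forecaster had the structures, the bonds that change, the level and the medium before it; it had no energy, no distance and no bond order from the calculation.

The step is drawn as `F/[CH:6]=[CH:8]/CCC/[CH:3]=[CH:5]/[CH:2]=[CH:4]/Cl>>F[C@@H:6]1[C@H:8]2CCC[C@H:3]2[CH:5]=[CH:2][C@H:4]1Cl`. The step drawn here, read from left to right, is an intramolecular Diels-Alder reaction.

On the left side, the chain carries a fluorine on C6, and C6 is double-bonded to C8. Three methylene groups link C8 to C3. From C3 a conjugated run of four carbons passes through C5 and C2 to C4, with C3-C5 and C2-C4 drawn as double bonds, and C4 bears the chlorine. On the right side, two bonds have formed, C3-C8 and C4-C6. C5-C2 rises to a double bond, while C3-C5, C2-C4 and C8-C6 each drop to a single bond. The product as drawn has a five-membered ring fused to a six-membered ring. The fluorine and the chlorine stand on adjacent ring carbons. What the drawing leaves open is how high the barrier stands, how long the two new bonds are at the saddle point, and where along the path that point lies.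

On the barrier, the forecaster reasoned that neither partner was strongly activated. It judged the fluorine to be a mild perturbation. It judged that the chlorine would not make the cycloaddition particularly polar. The barrier should then resemble that of an ordinary thermal cycloaddition between plain alkenes. The forecaster expected the tether to lower it somewhat through preorganisation.

The forecaster expected the two new bonds to be unequal. It reasoned that the tether would hold C3-C8 close and that this internal bond would be the shorter of the two at the transition state. The forecaster expected C4-C6 to stay appreciably longer because the halogens and the tether geometry would make that end more flexible. The forecaster assumed a concerted reaction with both bonds part-way formed on average. It expected the transition state to lie in the central region between reactant and product.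

The energy comes up for discussion here. For what follows, here the level is ωB97M-V/def2-TZVP//B3LYP-D3(BJ)/def2-SVP in the gas phase, energies are told in electronic energy and a barrier is measured from the reactant at its lowest located minimum, save where something else is named. The calculation gives a barrier that comes to 30.0 kcal/mol in electronic energy above the reactant at its lowest located minimum at ωB97M-V/def2-TZVP//B3LYP-D3(BJ)/def2-SVP in the gas phase. The blind forecast of 27.0 kcal/mol for the barrier in electronic energy above the reactant at its lowest located minimum at ωB97M-V/def2-TZVP//B3LYP-D3(BJ)/def2-SVP in the gas phase came out 3.0 kcal/mol too low. For the step as a whole it returns a reaction energy of -40.3 kcal/mol in electronic energy between the reactant and the product, each at its lowest located minimum at ωB97M-V/def2-TZVP//B3LYP-D3(BJ)/def2-SVP in the gas phase.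

The geometry comes next. The optimised structure has a C3-C8 distance of 2.25 Å at the transition state. The forecast of 2.15 Å for C3-C8 came out 0.10 Å too short, which counts as a hit. The bond between the carbons that bear the halogens comes to a C4-C6 distance of 2.21 Å. The forecast of 2.50 Å for C4-C6 came out 0.29 Å too long. Set next to each other, C3-C8 at the transition state, 2.25 Å, is longer than C4-C6, 2.21 Å. For scale, the product side of the path has a C3-C8 distance of 1.55 Å at the product end of the path and a C4-C6 distance of 1.52 Å.

How far the bonds have come is a separate question from how long they are. For this part of the discussion, by bond order is meant the Wiberg bond order in the IAO basis, by charge the IAO charge, at B3LYP-D3(BJ)/def2-SVP. The two new bonds show a C3-C8 bond order of 0.35 at the transition state and a C4-C6 bond order of 0.36. The conjugated run carries a C3-C5 bond order of 1.46, a C5-C2 bond order of 1.40 and a C2-C4 bond order of 1.45. The remaining reacting bond has a C8-C6 bond order of 1.47. C3-C8 has made 36% of its change in bond order, and C4-C6 has made 36% of its change in bond order. On average the two forming bonds stand at 36% of their change in bond order. At the transition state, C4-C6 and C3-C8 are about equally far along, with a synchronicity of 1.00 at the transition state. The path has a single stage. The blind forecast that the transition state would be central does not hold: the saddle point is early.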